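Which bonds are made and broken in the step `[CH:7]#[N+:1][O-:3].C[C:6](C)=[CH:2]Cl>>C[C:6]1(C)[CH:7]=[N:1][O:3][C@@H:2]1Cl`, and how high is its barrier?

Two bonds have to be made, C7-C6 and O3-C2, and no bond is drawn as breaking. What gives way is bond order at two multiple bonds. C7-N1 is a triple bond in `C#[N+][O-]` and drops to a double bond. C6-C2 is a double bond in `CC(C)=CCl` and drops to a single bond.

Now the partners, atom by atom. `[CH:7]#[N+:1][O-:3]` is a nitrile oxide, a chain of three heavy atoms: C7 carries one hydrogen, N1 stands in the middle with a formal positive charge, and O3 at the far end carries a formal negative charge. The two ends of this chain, C7 and O3, are the atoms that take up new bonds. `C[C:6](C)=[CH:2]Cl` is an alkene with three substituents: C6 bears two methyl groups, and C2 bears one hydrogen and one chlorine. The labels fix which end goes to which carbon: C7 joins the dimethyl carbon C6, and O3 joins the chlorine-bearing carbon C2.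

Going round the product `C[C:6]1(C)[CH:7]=[N:1][O:3][C@@H:2]1Cl`, one passes C6, C7, N1, O3 and C2 and returns to C6, a ring of five atoms. Within that ring C7 keeps its hydrogen, and the formal charges of the starting chain are gone. N1 and O3 stay joined, drawn single on both sides of the arrow. The chlorine stays on C2, both methyl groups stay on C6, and C2 is now a stereocentre with the configuration as drawn. Both new bonds belong to this one step, and at the transition state the reacting atoms form a ring of five atoms.

No structure was relaxed in a solvent: each number there rests on single points at the gas-phase geometries and is set against the gas phase; energies are electronic, at B3LYP-D3(BJ)/def2-SVP, the barrier counted from the complex of the two partners; 0.5 kcal/mol or less counts as about the same. The calculation gives this step a barrier of 19.6 kcal/mol in the gas phase. Acetonitrile lowers the barrier by 0.2 kcal/mol in the conductor-like model and lowers it by 0.5 kcal/mol in SMD: both count as about the same as in the gas phase. Toluene leaves the barrier unchanged to the tenth of a kcal/mol in the conductor-like model and raises it by 0.1 kcal/mol in SMD: both count as about the same as in the gas phase. Acetonitrile and toluene leave the barrier about where the other does, 0.2 kcal/mol apart, both in the conductor-like model. The charges are IAO charges. The labelled atoms are C7, N1 and O3 of the chain and C6 and C2 of the alkene, and at them C7-C6 and O3-C2 form, C7-N1 drops to a double bond and C6-C2 drops to a single bond. Signs aside, the labelled atoms bear 0.27 e less charge at the transition state than at the reactant end of the path. In every 100 steps computed alike whose labelled atoms bear over 0.10 e less charge, signs aside, at the transition state, acetonitrile in the conductor-like model lowers the barrier in 31, raises it in 33 and leaves it about the same in 36: this step belongs to the 36 with about the same barrier; in SMD acetonitrile leaves this step's barrier about the same.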